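`[C:7]([c:1]1[c:6](-[c:8]2[cH:2]ccc[c:9]2[O:3]CC)[cH:4]c(-c2ccc(cc2)Br)[nH]/c1=N/[H])#N`

The part that moves is the C8-C6 bond, which ties the ethoxy-bearing benzene ring to the nitrogen-containing ring with the imino, cyano and bromophenyl groups: `[C:7]([c:1]1[c:6](-[c:8]2[cH:2]ccc[c:9]2[O:3]CC)[cH:4]c(-c2ccc(cc2)Br)[nH]/c1=N/[H])#N`. Behind coordinates and energies stands OrbMol v2, a neural network potential. Start and end carry the same drawing, with every bond left in place. The step is a rotation around the bond that joins two aromatic rings, by way of the flat form. Of the four atoms beside the axis, C9 bears an ether oxygen, C2 bears a hydrogen, C1 bears a cyano group and C4 bears a hydrogen. Going through the plane brings C9 past C4 and C2 past C1. A second flat form, C9 beside C1, was left out.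

The forecaster took this passage as the easier flat form, since the ethoxy oxygen and the cyano group lay on opposite edges and neither contact pitted heavy group against heavy group. The meeting of O3 and H4 looked tolerant, as oxygen is small and H4 seemed slightly acidic on the polarised ring, perhaps even giving a weak attraction, with the ethyl group staying turned away from the bond. The main penalty was placed on the other edge, where the slim cyano group still pressed C7 against H2, and splayed angles at C6, C8 and C1 plus slight ring puckering were expected to relieve part of it. Some conjugation was thought to return in the flat form, with the electron-rich aryl ring donating into the cyano-bearing ring and taking a little off the barrier. The forecaster added a parent biaryl cost and a share for each edge, then subtracted for conjugation. The start was pictured as clearly twisted, somewhat beyond plain biphenyl.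

On to the calculation, point by point. Before the turn the angle between the two ring planes is about 55°, at the transition state 0°, after the turn about 60°. The guess of 55° for the twist at the start met the computed value. The dihedral angle C9-C8-C6-C1 is -179° at the transition state. Where C9 passes C4, O3···H4 closes to 1.93 Å at the saddle. On the edge where C2 faces C1, the closest contact at the transition state is H2···C7 at 2.05 Å. C8-C6 runs from 1.48 Å before the turn to 1.51 Å in the transition structure and to 1.48 Å after the turn. The angle C8-C6-C1 moves from 121° before the turn to 124° at the saddle and to 121° after the turn. Barriers count from the starting minimum, as gas-phase electronic energy. The turn takes a climb of 10.4 kcal/mol to the saddle point. One starting conformer lies behind the barrier. End minus start is 0.1 kcal/mol, too little to call one the lower. The potential imitates ωB97M-V/def2-TZVPD. Now back to the forecast for the last check. The forecast of 5.5 kcal/mol for the barrier lay 4.9 kcal/mol too low.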